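`CC(C)(C)O[C@H:7]1[CH:3]=[CH:2][CH2:8]1>>CC(C)(C)O/[CH:7]=[CH:3]/[CH:2]=[CH2:8]`

`C[Si](C)(C)C[C@H:7]1[CH:3]=[CH:2][CH2:8]1>>C[Si](C)(C)C/[CH:7]=[CH:3]/[CH:2]=[CH2:8]`

Taken from left to right as drawn, the one reaction is an electrocyclic ring opening of a cyclobutene and so is the other.

In the tert-butoxy member and the (trimethylsilyl)methyl member alike, the reacting atoms are the four carbons C7, C3, C2 and C8, and the bond changes are identical. The left-hand side of each reaction holds a four-membered ring of these atoms, with its double bond between C3 and C2. The right-hand side of each holds an open-chain diene, with the four atoms in the order C7, C3, C2, C8 and with C7 and C8 at its two ends. C7-C8 breaks, and the ring is gone. C7-C3 rises to a double bond, C2-C8 rises to a double bond, and C3-C2 drops to a single bond. The one group that is changed sits on C7 on both sides, an atom whose bonds change: a tert-butoxy group, joined through its oxygen, in the tert-butoxy member, and a (trimethylsilyl)methyl group, joined through its methylene carbon, in the (trimethylsilyl)methyl member.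

What is compared throughout is the electronic reaction energy in the gas phase; structures are not part of the comparison: reactants and products are those optimised at B3LYP-D3(BJ)/def2-SVP for both levels; both reaction energies are defined alike: the difference between the reactant and the product, each at its lowest located minimum, with the left-hand side subtracted; reaction energies are ranked with their signs, the more negative being the lower, and not ranked at 1.0 kcal/mol or less apart.

For the reaction energy at B3LYP-D3(BJ)/def2-SVP the calculation returns -17.0 kcal/mol for the tert-butoxy member and -15.6 kcal/mol for the (trimethylsilyl)methyl member, so that the tert-butoxy member lies 1.4 kcal/mol lower.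

The tert-butoxy member has a reaction energy of -12.4 kcal/mol at ωB97M-V/def2-TZVP, the (trimethylsilyl)methyl member one of -12.1 kcal/mol: a difference of 0.3 kcal/mol, too close to call.

On paper, the (trimethylsilyl)methyl member's reaction forwards and the tert-butoxy member's backwards add up to an exchange, whose energy is the (trimethylsilyl)methyl member's reaction energy less the tert-butoxy member's.

On going from B3LYP-D3(BJ)/def2-SVP to ωB97M-V/def2-TZVP the reaction energy of the tert-butoxy member shifts by +4.6 kcal/mol, the one of the (trimethylsilyl)methyl member by +3.5 kcal/mol; the difference between the two changes by 1.1 kcal/mol, from +1.4 kcal/mol to +0.3 kcal/mol.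

From 120 reactions of this class 177 pairs were formed and counted: the median sizes are 3.1 kcal/mol for the shift of a reaction energy and 0.7 kcal/mol for the change of a difference; in eight pairs out of ten the change stays at 1.6 kcal/mol or less; of 114 pairs with a lower member at B3LYP-D3(BJ)/def2-SVP, that member is still the lower at ωB97M-V/def2-TZVP in 95, the other one in none, and the call is too close in 19; this pair is part of that count.

Looking ahead to the next pair of this class, the difference at ωB97M-V/def2-TZVP can be put equal to the one at B3LYP-D3(BJ)/def2-SVP, a rule that is off by 1.6 kcal/mol or less eight times out of ten; the ranking is kept in 95 of 114 ranked pairs; for a single reaction energy the median shift is 3.1 kcal/mol, two times the difference's 0.7 kcal/mol or more; the accuracy of either level is not what these counts test.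

This pair: a change of 1.1 kcal/mol in the difference, within the 1.6 kcal/mol that covers eight pairs in ten; at B3LYP-D3(BJ)/def2-SVP the lower reaction energy belongs to the tert-butoxy member; at ωB97M-V/def2-TZVP the call is too close.

How often such an estimate holds was counted on some computed cases of the class; for further cases it may hold less often.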